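I start with what the forecaster could see. It had the two drawn molecules, the product, the list of bonds that change, and the question. It had no energy, no length, no bond order. Only paper.

Let me lay out the same paper. Partner A is `CO[c:7]1[cH:3][cH:2]o[cH:9]1`, which bears C2, C3, C7 and C9, and partner B is `COC[CH:1]=[O:4]`, which bears C1 and O4. The whole reaction is `CO[c:7]1[cH:3][cH:2]o[cH:9]1.COC[CH:1]=[O:4]>>COC[C@@H:1]1[C@H:2]2O[C@H:9]([C:7](OC)=[CH:3]2)[O:4]1`. Partner A is a five-membered ring with one oxygen in it and a methoxy group on C7. Partner B is an aldehyde with a methoxymethyl group on C1. In the product, C2 is joined to C1 and C9 is joined to O4. So two bonds form: C2-C1 forms, and C9-O4 forms. Nothing on the list breaks. The drawn double bonds move as well. C2-C3 drops to a single bond. C7-C9 drops to a single bond. C3-C7 rises to a double bond. C1-O4 drops to a single bond. The reacting atoms make a ring of six, and the arrangement is endo.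

Now the forecaster's line of thought. The forecaster reasoned that the ring of partner A would have to give up its delocalization, and it thought that this would be the main cost of the step. The forecaster judged the aldehyde to be an unactivated partner for such an addition. It reasoned that the bridged acetal product would not pay much back. From these three points the forecaster concluded that the barrier should be high for a cycloaddition. On the bonds, the forecaster argued that C2-C1 joins a nucleophilic ring carbon to the electrophilic carbonyl carbon. It expected that carbon-carbon contact to be the shorter of the two at the transition state, and it expected C9-O4 to be still long there. The forecaster pictured the electronic match as only moderate, since the ring carbon enriched by the methoxy group should be C9 and not C2. For the position on the path, the guess was a central transition state.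

That is the forecast. I go on to the calculation, one item at a time.

Geometry comes before energy. The optimised saddle point has a single imaginary frequency of 490i cm-1, and the path has a single stage. I take the carbon-carbon contact. The saddle point shows C2-C1 at 1.84 Å at the transition state. The forecast of 2.05 Å for C2-C1 came out 0.21 Å too long. For scale, the finished bond is C2-C1 at 1.57 Å at the product end of the path.

Next the carbon-oxygen contact. Here I find C9-O4 at 2.04 Å at the transition state. On this length, the forecast of 2.45 Å for C9-O4 came out 0.41 Å too long. The path ends with C9-O4 at 1.45 Å at the product end of the path.

Lengths alone do not tell me how much bond there is. I need bond orders, and a convention for them: by bond order is meant the Wiberg bond order in the IAO basis, by charge the IAO charge, at B3LYP-D3(BJ)/def2-SVP. With that fixed, the bond order of C9-O4 at the transition state, 0.36, is smaller than that of C2-C1, 0.61. Counted against the product, C2-C1 has covered 65% of the way to its product bond order at the transition state, and C9-O4 has covered 39% of the way to its product bond order. I want one figure for both: on average the two forming bonds stand at 52% of their change in bond order. Where on the path does that put the saddle point? The blind forecast that the transition state would be central holds: the transition state is central.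

What does it take to get there? I need energies now, so I fix the convention: unless something else is named, an energy here is an electronic energy at ωB97M-V/def2-TZVP on geometries from B3LYP-D3(BJ)/def2-SVP in the gas phase, and a barrier is counted from the separated molecules. I split the climb into its parts. The 29.1 kcal/mol of electronic energy to distort partner A, the 20.8 kcal/mol of electronic energy to distort partner B and the electronic interaction energy of -30.3 kcal/mol between them add up to the barrier of 19.6 kcal/mol in electronic energy above the separated molecules at B3LYP-D3(BJ)/def2-SVP in the gas phase. Between the two partners, the electronic distortion energy of partner B at B3LYP-D3(BJ)/def2-SVP in the gas phase, 20.8 kcal/mol, is smaller than that of partner A, 29.1 kcal/mol.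

How much does the choice of method move the height? At a second functional I get a barrier of 18.7 kcal/mol in electronic energy above the separated molecules at M06-2X/6-31G(d)//B3LYP-D3(BJ)/def2-SVP in the gas phase. A third gives a barrier of 23.8 kcal/mol in electronic energy above the separated molecules at ωB97X-D/def2-TZVP//B3LYP-D3(BJ)/def2-SVP in the gas phase.

Then the reference value, the one the forecast was asked about. The computed climb is a barrier of 21.2 kcal/mol in electronic energy above the separated molecules at ωB97M-V/def2-TZVP//B3LYP-D3(BJ)/def2-SVP in the gas phase. The blind forecast of 29.0 kcal/mol for the barrier in electronic energy above the separated molecules at ωB97M-V/def2-TZVP//B3LYP-D3(BJ)/def2-SVP in the gas phase came out 7.8 kcal/mol too high.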